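The task is to follow the two molecules drawn below along the path of their reaction and to state how the bonds change on the way.

At the reactant end of the path stand `C[C:5]#[N+:9][CH2-:8]` and `CS/[CH:3]=[CH:6]/C`; the product as drawn is `CS[C@H:3]1[C:5](C)=[N:9][CH2:8][C@@H:6]1C`. As drawn, from left to right, this step is a 1,3-dipolar cycloaddition of a nitrile ylide to an alkene.

In the nitrile ylide, C5 carries a methyl group and a triple bond to N9, and N9 bears the formal positive charge. N9 is joined to C8, a methylene end that bears the formal negative charge. In the alkene, C3 carries a sulfur atom with a methyl group on it, C6 carries a methyl group, and a double bond joins C3 and C6. The ylide offers C5 and C8 as the two ends of its chain through N9, and the alkene offers C3 and C6.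

Two bonds form as drawn. C5-C3 forms between the methyl-bearing carbon of the ylide and the sulfur-bearing carbon of the alkene. C8-C6 forms between the methylene end and the other alkene carbon. C3-C6 drops to a single bond.

The product as drawn has a five-membered ring and carries no formal charges. Its ring runs through C3, C5, N9, C8 and C6, in that order, and closes back to C3. The triple bond of the ylide stands as a carbon-nitrogen double bond in that ring. In the product C3 keeps its sulfur atom, C5 and C6 keep their methyl groups, and C8 is a ring methylene.

What follows is electronic energy at B3LYP-D3(BJ)/def2-SVP in the gas phase, with each barrier counted from the complex of the two partners, wherever nothing else is named. The bond orders are of Wiberg's kind, in the IAO basis and the charges are IAO charges.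

On the computed path, the atoms to watch are C5 and C3, and also C8 and C6: the point at 3% of the stretch of the path in which the bonds change has an electronic energy at B3LYP-D3(BJ)/def2-SVP in the gas phase of 7.1 kcal/mol above the complex of the two partners, with 2.69 Å for C5-C3 (bond order 0.06), 2.92 Å for C8-C6 (0.05).

Where does the transition state lie? The transition state comes at 35% of the stretch of the path in which the bonds change. At this saddle point the calculation has a barrier that comes to 11.6 kcal/mol above the complex of the two partners, in electronic energy at B3LYP-D3(BJ)/def2-SVP in the gas phase. Beside it stands a barrier that comes to 12.6 kcal/mol above the complex of the two partners, in electronic energy at ωB97M-V/def2-TZVP//B3LYP-D3(BJ)/def2-SVP in the gas phase.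

How far have the two forming bonds come at that point? Early or late is judged here by the bond orders: on average the two forming bonds have come 24% of their way at the transition state (early under 40%, late over 60%), which makes it early; the place on the way, in per cent of the stretch, is a second measure.

Which of C5-C3 and C8-C6 has come further there? At the transition state, C8-C6 and C5-C3 are about equally far along.

Do C5-C3 and C8-C6 change together or one after the other? Along the path C8-C6 and C5-C3 change together.

Then C5-C3 and C8-C6 once more: the point at 48% of the stretch of the path in which the bonds change has an electronic energy at B3LYP-D3(BJ)/def2-SVP in the gas phase of 9.1 kcal/mol above the complex of the two partners, with 2.25 Å for C5-C3 (bond order 0.40), 2.36 Å for C8-C6 (0.42).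

At 48% of that stretch the path is not yet at its end: the energy there lies 74.2 kcal/mol above the minimum at the product end of the path. For the whole step the calculation finds a reaction energy that comes to -65.1 kcal/mol between the minima at the two ends of the path, in electronic energy at B3LYP-D3(BJ)/def2-SVP in the gas phase. With the geometries unchanged, a better level, ωB97M-V/def2-TZVP, gives this step a reaction energy of -73.8 kcal/mol.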